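I start with the bonds in `CS[C:7](=[S:8])[O:1][C:5]1(C2CC2)CC[CH2:3]1>>CS[C:7]([SH:8])=[O:1].C1CC1[C:5]1=[CH:3]CC1`: H3-S8 has to form, while H3-C3 and C5-O1 have to break. The step drawn here, read from left to right, is a Chugaev elimination.

I read the left side now. C5 sits in a four-membered ring and carries O1 and a cyclopropyl group. C3 is its neighbour in that ring and carries H3. O1 links C5 to C7. C7 holds S8 by a double bond and also carries a methylthio group. On the right side, C3-C5 has risen to a double bond. O1-C7 has risen to a double bond as well. C7-S8 has dropped to a single bond, and the former H3 now sits on S8. The four-membered ring stays in `[CH:3]1=[C:5](C2CC2)CC1`, with the cyclopropyl group still on C5. The other product is `CSC(=O)S`.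

At the saddle point the reacting atoms form a ring of six atoms: H3, S8, C7, O1, C5 and C3. I take that saddle point and the minima on both sides as optimised at B3LYP-D3(BJ)/def2-SVP. Every other level is a single point on that set of structures. Three questions are open. What barrier does the level of the optimisation give? What does each other level give on the same set of structures? How far apart do those values lie?

I fix the convention now: unless something else is named, an energy here is an electronic energy at B3LYP-D3(BJ)/def2-SVP in the gas phase and a barrier is counted from the reactant at its lowest located minimum. The calculation starts me off with a 27.0 kcal/mol barrier at B3LYP-D3(BJ)/def2-SVP in the gas phase, in electronic energy, above the reactant at its lowest located minimum. Two other basis sets come next. The same set of structures carries a 26.5 kcal/mol barrier at B3LYP-D3(BJ)/6-31G(d)//B3LYP-D3(BJ)/def2-SVP in the gas phase, in electronic energy, above the reactant at its lowest located minimum. I then note a 25.1 kcal/mol barrier at B3LYP-D3(BJ)/def2-TZVP//B3LYP-D3(BJ)/def2-SVP in the gas phase, in electronic energy, above the reactant at its lowest located minimum. Three further levels remain, one functional after another. Next comes a 30.3 kcal/mol barrier at PBE0-D3(BJ)/def2-SVP//B3LYP-D3(BJ)/def2-SVP in the gas phase, in electronic energy, above the reactant at its lowest located minimum. I write down a 33.6 kcal/mol barrier at ωB97X-D/def2-SVP//B3LYP-D3(BJ)/def2-SVP in the gas phase, in electronic energy, above the reactant at its lowest located minimum. The series closes with a 35.4 kcal/mol barrier at M06-2X/def2-TZVP//B3LYP-D3(BJ)/def2-SVP in the gas phase, in electronic energy, above the reactant at its lowest located minimum.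

Now the two sides as separate molecules. What does the step cost from left to right, level by level? I begin with a reaction energy of 17.4 kcal/mol at B3LYP-D3(BJ)/def2-SVP in the gas phase, in electronic energy, between the separate, relaxed molecules of the two sides. Next stands a reaction energy of 20.1 kcal/mol at B3LYP-D3(BJ)/6-31G(d)//B3LYP-D3(BJ)/def2-SVP in the gas phase, in electronic energy, between the separate, relaxed molecules of the two sides. I note a reaction energy of 11.7 kcal/mol at B3LYP-D3(BJ)/def2-TZVP//B3LYP-D3(BJ)/def2-SVP in the gas phase, in electronic energy, between the separate, relaxed molecules of the two sides. Then comes a reaction energy of 20.3 kcal/mol at PBE0-D3(BJ)/def2-SVP//B3LYP-D3(BJ)/def2-SVP in the gas phase, in electronic energy, between the separate, relaxed molecules of the two sides. The calculation adds a reaction energy of 18.6 kcal/mol at ωB97X-D/def2-SVP//B3LYP-D3(BJ)/def2-SVP in the gas phase, in electronic energy, between the separate, relaxed molecules of the two sides. I finish this series with a reaction energy of 16.3 kcal/mol at M06-2X/def2-TZVP//B3LYP-D3(BJ)/def2-SVP in the gas phase, in electronic energy, between the separate, relaxed molecules of the two sides.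

Back to the barrier, and to the third question. How far does each level stand from the level of the optimisation? I take the basis sets again. Set against B3LYP-D3(BJ)/def2-SVP, B3LYP-D3(BJ)/6-31G(d)//B3LYP-D3(BJ)/def2-SVP moves the barrier, counted from the reactant at its lowest located minimum, by 0.5 kcal/mol: the two values count as about the same; both barriers are in electronic energy in the gas phase. The next basis set is the larger question for me. Set against B3LYP-D3(BJ)/def2-SVP, B3LYP-D3(BJ)/def2-TZVP//B3LYP-D3(BJ)/def2-SVP lowers the barrier, counted from the reactant at its lowest located minimum, by 1.9 kcal/mol; both barriers are in electronic energy in the gas phase. Now the three further levels, in the same order as before. Set against B3LYP-D3(BJ)/def2-SVP, PBE0-D3(BJ)/def2-SVP//B3LYP-D3(BJ)/def2-SVP raises the barrier, counted from the reactant at its lowest located minimum, by 3.3 kcal/mol; both barriers are in electronic energy in the gas phase. I move on to the next one. Set against B3LYP-D3(BJ)/def2-SVP, ωB97X-D/def2-SVP//B3LYP-D3(BJ)/def2-SVP raises the barrier, counted from the reactant at its lowest located minimum, by 6.6 kcal/mol; both barriers are in electronic energy in the gas phase. One level is left. Set against B3LYP-D3(BJ)/def2-SVP, M06-2X/def2-TZVP//B3LYP-D3(BJ)/def2-SVP raises the barrier, counted from the reactant at its lowest located minimum, by 8.4 kcal/mol; both barriers are in electronic energy in the gas phase.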